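`CCOc1cccc(-[c:5]2[n:3][s:7][c:8](=O)[o:1]2)c1`

Notes on the ring fragmentation, for later. Start with what sits on the reacting atoms. C5 carries the aryl group, a phenyl ring with an ethoxy group meta to the point of attachment. C8 carries the exocyclic carbonyl oxygen. N3, S7 and O1 bear no substituent: each of those three is just a ring member. The whole reaction as drawn: `CCOc1cccc(-[c:5]2[n:3][s:7][c:8](=O)[o:1]2)c1>>CCOc1cccc([C:5]#[N+:3][S-:7])c1.O=[C:8]=[O:1]`.

Walk around the ring on the left. O1 is bonded to C5 and to C8, C5 to N3, N3 to S7, and S7 to C8, which closes a five-membered ring. Now look at the right-hand side and ask which bonds have to go. Carbon dioxide holds C8, O1 and the carbonyl oxygen, so that fragment has to come free of the rest at two places. C5-O1 breaks and S7-C8 breaks, and those are the two bonds lost. No bond forms between atoms that were apart in the ring.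

What stays behind on the aryl side is a chain of three atoms, C5, N3 and S7, a nitrile sulfide. It is drawn with a triple bond between C5 and N3, a plus charge on N3 and a minus charge on S7. N3 keeps both of its neighbours, C5 and S7. C5 starts with three neighbours, namely the aryl carbon, N3 and O1, and ends with two. S7 starts inside the ring and ends as the terminal atom of the chain. On the other fragment, C8-O1 rises to a double bond, so C8 ends with two carbon-oxygen double bonds. The aryl ring and the ethoxy group change no bonds. One molecule goes to two. How high is the saddle point between the intact ring and these two fragments?

Energies are electronic, at B3LYP-D3(BJ)/def2-SVP; the barrier is counted from the minimum at the reactant end of the path; each number in a solvent rests on single points at the gas-phase geometries and is set against the gas phase; 0.5 kcal/mol or less counts as about the same. The calculation gives this fragmentation a barrier of 32.9 kcal/mol in the gas phase. Acetonitrile lowers the barrier by 1.0 kcal/mol in the conductor-like model and lowers it by 1.3 kcal/mol in SMD. Toluene lowers the barrier by 0.5 kcal/mol in the conductor-like model and lowers it by 0.8 kcal/mol in SMD: the first counts as about the same as in the gas phase. Acetonitrile and toluene leave the barrier about where the other does, 0.5 kcal/mol apart, both in the conductor-like model. Charges are IAO charges. The labelled atoms are O1, N3, C5, S7 and C8, the members of the ring as drawn: C5-O1 and S7-C8 break, C8-O1 rises to a double bond, and C5-N3 ends as the triple bond of the nitrile sulfide. Signs aside, the labelled atoms bear 0.17 e less charge at the transition state than at the reactant end of the path. Take 100 steps computed alike whose labelled atoms bear over 0.10 e less charge, signs aside, at the transition state: acetonitrile in the conductor-like model lowers the barrier in 31 of them, leaves it about the same in 35 and raises it in 34; this step is among the 31 with the lower barrier; in SMD acetonitrile lowers this step's barrier. This step's gas-phase barrier is better taken from ωB97M-V/def2-TZVP, which on the same geometries gives 40.1 kcal/mol.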